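I start at the reactant end of the path and write the step down: `CC(=O)[CH:9]=[N+:5]=[N-:6].COC[C:7]#[C:8]C>>COC[C:7]1=[C:8](C)[C@H:9](C(C)=O)[N:5]=[N:6]1`. The step drawn here, read from left to right, is a 1,3-dipolar cycloaddition of a diazo compound to an alkyne.

I take the left molecule, `CC(=O)[CH:9]=[N+:5]=[N-:6]`. Its chain runs C9, N5, N6. C9 carries one hydrogen and a carbonyl group that ends in a methyl group. N5 bears the formal positive charge. N6 bears the formal negative charge. So the two ends of this chain are C9 and N6.

Now the right molecule, `C[C:8]#[C:7]COC`. C7 and C8 share the triple bond. C7 carries a methylene group with a methoxy group on it. C8 carries a methyl group. I note that the two ends of the triple bond differ.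

Next I match these ends with the drawn product, `COC[C:7]1=[C:8](C)[C@H:9](C(C)=O)[N:5]=[N:6]1`. C9 goes to C8. N6 goes to C7. Two bonds form: C9-C8 and N6-C7. That closes a ring of five atoms. Walking round it, I meet C9, N5, N6, C7 and C8. C8-C7 is triple on the left and double on the right. C9-N5 drops to a single bond. C9 keeps its hydrogen and its carbonyl group, and it now holds four single bonds.

That settles the drawing. Now I fix my terms for the path. Unless something else is named, barriers are counted from the complex of the two partners and given in electronic energy, in the gas phase, at B3LYP-D3(BJ)/def2-SVP. By bond order is meant the Wiberg bond order in the IAO basis.

The atoms to watch are C9 and C8, then N6 and C7. 2% into the stretch of the path in which the bonds change, the electronic energy at B3LYP-D3(BJ)/def2-SVP in the gas phase stands at 13.3 kcal/mol above the complex of the two partners; C9-C8 is 2.65 Å long (bond order 0.06), N6-C7 is 2.52 Å long (0.06).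

Where does the transition state lie? The transition state lies at 34% of the stretch of the path in which the bonds change.

How high does it stand? The calculation gives a barrier of 21.4 kcal/mol at B3LYP-D3(BJ)/def2-SVP in the gas phase, in electronic energy, above the complex of the two partners. Beside it I place a barrier of 23.8 kcal/mol at ωB97M-V/def2-TZVP//B3LYP-D3(BJ)/def2-SVP in the gas phase, in electronic energy, above the complex of the two partners.

How far have the two forming bonds come at that point? The two forming bonds have made 28% of their change in bond order at the transition state, on average: by that measure (under 40% early, over 60% late) it is early; where it lies on the way, in per cent of the stretch, is another measure. Along the path the bonds change in one stage.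

I look at the shape there. The reacting atoms make a ring of five atoms, and the arrangement is s-trans: the oxygen of the carbonyl group on C9 stands on the side of its bond to C9 away from the double bond C9-N5.

Now I return to C9-C8 and N6-C7. 97% into the stretch of the path in which the bonds change, the electronic energy at B3LYP-D3(BJ)/def2-SVP in the gas phase stands at 26.9 kcal/mol below the complex of the two partners; C9-C8 is 1.55 Å long (bond order 0.96), N6-C7 is 1.55 Å long (1.00).

From the point at 97% of that stretch the energy has 13.9 kcal/mol yet to fall to the minimum at the product end of the path. The step has a -40.8 kcal/mol reaction energy at B3LYP-D3(BJ)/def2-SVP in the gas phase, in electronic energy, between the minima at the two ends of the path.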